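`O=[N+]([O-])c1cccc(/[CH:7]=[CH:8]/[CH2:2][O:3][C:5]#[N:6])c1`

The bonds change in a ring of six reacting atoms at the saddle point: C2, O3, C5, N6, C7 and C8. The starting molecule is `O=[N+]([O-])c1cccc(/[CH:7]=[CH:8]/[CH2:2][O:3][C:5]#[N:6])c1`, a cyanate group held through O3 on the methylene carbon C2, with the C8-C7 double bond beside it and the nitrophenyl ring on C7.

What has to happen to reach `O=[N+]([O-])c1cccc([C@H:7]([N:6]=[C:5]=[O:3])[CH:8]=[CH2:2])c1`? N6-C7 forms and O3-C2 breaks. Within the three-carbon unit, C2-C8 rises to a double bond and C8-C7 drops to a single bond. In the heteroatom part, C5-O3 rises to a double bond, and the triple bond N6-C5 is drawn as a double bond in the product. The nitrogen end of the cyanate now sits on the carbon that bears the aryl group, and a terminal vinyl group is left.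

On which structures do the energies stand? The saddle point and the minima on both sides were optimised once, and the other levels are single points on those structures. For what comes next, the level is B3LYP-D3(BJ)/def2-SVP in the gas phase and the energies are given in electronic energy, unless something else is named; a barrier is counted from the reactant at its lowest located minimum.

What does a change of basis set alone do to the height of this saddle point? The answer of the calculation is that in electronic energy in the gas phase, the change from B3LYP-D3(BJ)/def2-SVP to B3LYP-D3(BJ)/6-31G(d)//B3LYP-D3(BJ)/def2-SVP lowers the barrier, counted from the reactant at its lowest located minimum, by 1.1 kcal/mol.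

And what does the step to the third level do? Here, in electronic energy in the gas phase, the change from B3LYP-D3(BJ)/def2-SVP to ωB97M-V/def2-TZVP//B3LYP-D3(BJ)/def2-SVP raises the barrier, counted from the reactant at its lowest located minimum, by 4.8 kcal/mol.

How high is the barrier itself at each of the three? Put side by side, on the geometries optimised at B3LYP-D3(BJ)/def2-SVP, the saddle point's and those of the minima on both sides, the barrier in electronic energy above the reactant at its lowest located minimum in the gas phase comes to 13.4 kcal/mol at B3LYP-D3(BJ)/def2-SVP, 12.3 kcal/mol at B3LYP-D3(BJ)/6-31G(d) and 18.2 kcal/mol at ωB97M-V/def2-TZVP.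

What of the energy of the whole reaction at the geometry's own level? The computed result is a reaction energy in electronic energy between the separate, relaxed molecules of the two sides at B3LYP-D3(BJ)/def2-SVP in the gas phase that comes to -26.3 kcal/mol. With the other basis set the single points yield a reaction energy in electronic energy between the separate, relaxed molecules of the two sides at B3LYP-D3(BJ)/6-31G(d)//B3LYP-D3(BJ)/def2-SVP in the gas phase that comes to -23.2 kcal/mol. The third level has a reaction energy in electronic energy between the separate, relaxed molecules of the two sides at ωB97M-V/def2-TZVP//B3LYP-D3(BJ)/def2-SVP in the gas phase that comes to -24.0 kcal/mol.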